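`c1(cc2nc([n:6]([C@@H:1]3[CH2:7][CH2:4][C@@H:2]([CH2:3][CH2:8]3)[NH:5]C(=O)C=C)c2cc1)NC(c1cc(ccc1)C(F)(F)F)=O)C`

Every bond stays the same on both sides of this step, and C1 and C2 keep their handedness throughout. You asked what moves, then, and the answer lies in how one ring folds. Here is the molecule: `c1(cc2nc([n:6]([C@@H:1]3[CH2:7][CH2:4][C@@H:2]([CH2:3][CH2:8]3)[NH:5]C(=O)C=C)c2cc1)NC(c1cc(ccc1)C(F)(F)F)=O)C`. The step is a cyclohexane ring leaving its chair. The atoms that fold are C2-C4-C7-C1-C8-C3, a saturated carbon ring whose members C3, C4, C7 and C8 carry only hydrogen. Trace it from C2 and you find an arm on each side, C4-C7 on one and C3-C8 on the other, and both arms end at C1, the carbon facing C2 across the ring. C2 holds N5, the amide nitrogen of an acrylamide, which keeps its own hydrogen and ends in a vinyl group. C1 holds N6, a ring nitrogen of a benzimidazole with a methyl group on its benzene part. The carbon between the imidazole nitrogens bears a second amide, and that amide leads to a benzene ring carrying a trifluoromethyl group. A neural network potential named OrbMol v2 provided both energies and geometries. The drawing leaves several things open. Which way do N5 and N6 point in the chair? Where does the ring go from there? Does the transition state look like the start or like the end? What does the step cost, and where does it finish?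

The chair is the one in which N5 on C2 is axial and N6 on C1 is equatorial. A chair with an axial group need not be the lower of the ring's two chairs. The two minima are a chair and a twist-boat. The ring's puckering amplitude moves from 0.56 Å through 0.56 Å at the transition state to 0.73 Å. Values are gas-phase electronic energy, counted from the starting form, except where stated. The ring pays a climb of 10.1 kcal/mol in electronic energy to the saddle point and faces a free energy barrier of 10.9 kcal/mol at 298 K (low modes after Grimme). The path was traced from a single initial conformer. The step ends 8.0 kcal/mol above its start in electronic energy, and in free energy at 298 K, the end minus the start is 8.4 kcal/mol. The potential was trained to match ωB97M-V in def2-TZVPD. The twist-boat needs 2.1 kcal/mol in electronic energy for the reverse step. The other chair lies beyond this step and was left out.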